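At the top of the barrier in this step, where do the moving atoms stand, and how high is that top?

The step as drawn is `CC(C)(c1cccnc1)[C:6]#[CH:1].C[S:3][OH:2]>>CC(C)(c1cccnc1)[C:6](=[CH2:1])[S@:3](C)=[O:2]`. The step drawn here, read from left to right, is a syn addition of a sulfenic acid to an alkyne over five centres, giving the vinyl sulfoxide. Partner A is `[CH:1]#[C:6]C(C)(C)c1cccnc1`, which bears C1 and C6, and partner B is `C[S:3][OH:2]`, which bears O2, S3 and H2.

Read the drawing atom by atom. In partner A the triple bond joins C1, a terminal carbon that carries its own hydrogen, to C6, and C6 is attached to a quaternary carbon bearing two methyl groups and a six-membered ring with one nitrogen. In partner B, S3 carries a methyl group and O2, and O2 carries H2. On the product side the former H2 sits on C1, S3 sits on C6, and O2 stays on S3 with a double bond drawn between them. So two bonds form, C1-H2 and C6-S3, and one breaks, O2-H2, while C1-C6 goes from triple to double in the drawing.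

H2 has to travel from O2 to C1, and the sulfur has to reach the other end of the triple bond. Does H2 leave O2 and arrive at C1 as one motion, or does one of those changes run ahead of the other? And where does the C6-S3 bond stand meanwhile? The geometry of the saddle point comes first.

The optimised saddle point has C1-H2 at 1.46 Å and C6-S3 at 2.37 Å and O2-H2 at 1.15 Å at the transition state. For scale, the ends of the path offer an O2-H2 distance of 0.98 Å at the reactant end of the path, a C1-H2 distance of 1.10 Å at the product end of the path and a C6-S3 distance of 1.86 Å.

Distances alone leave the progress of each bond open. Bond orders are Wiberg bond orders in the IAO basis, at B3LYP-D3(BJ)/def2-SVP. Taking the hydrogen's two bonds, O2-H2 stands at 38% of its change in bond order at the transition state, and C1-H2 stands at 37% of its change in bond order. At the transition state, O2-H2 and C1-H2 are about equally far along, and along the path O2-H2 and C1-H2 change together. Turning to the sulfur, C6-S3 stands at 47% of its change in bond order at the transition state. On average the three forming and breaking bonds stand at 41% of their change in bond order, and this is a central transition state. The path runs in one stage.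

What moves at the saddle point itself? The structure has a single imaginary frequency of 812i cm-1. C1-H2 makes up 55% of the stretching of the three forming and breaking bonds in the imaginary mode, O2-H2 makes up 44% of the stretching of the three forming and breaking bonds in the imaginary mode and C6-S3 makes up 2% of the stretching of the three forming and breaking bonds in the imaginary mode.

Which pairing of frontier orbitals has the narrower gap? The gap from the HOMO of partner A to the LUMO of partner B at B3LYP-D3(BJ)/def2-SVP, 6.8 eV, is larger than the gap from the HOMO of partner B to the LUMO of partner A at B3LYP-D3(BJ)/def2-SVP, 5.3 eV.

Energies come next. Unless something else is named, barriers are counted from the separated molecules and given in enthalpy, in the gas phase, at ωB97X-D/def2-SVP//B3LYP-D3(BJ)/def2-SVP. What does it cost to bend each partner into shape? The electronic distortion energy of partner A at B3LYP-D3(BJ)/def2-SVP in the gas phase, 21.2 kcal/mol, is larger than that of partner B, 17.9 kcal/mol. And what pays for that bending? The 21.2 kcal/mol of electronic energy to distort partner A, the 17.9 kcal/mol of electronic energy to distort partner B and the electronic interaction energy of -35.4 kcal/mol between them add up to the barrier of 3.7 kcal/mol in electronic energy above the separated molecules at B3LYP-D3(BJ)/def2-SVP in the gas phase.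

How high is the barrier in the reference convention? The calculation gives a 6.8 kcal/mol barrier in enthalpy above the separated molecules at ωB97X-D/def2-SVP//B3LYP-D3(BJ)/def2-SVP in the gas phase. And where does the step end? The two sides are separated by a reaction energy of -23.1 kcal/mol in enthalpy between the separate, relaxed molecules of the two sides at ωB97X-D/def2-SVP//B3LYP-D3(BJ)/def2-SVP in the gas phase.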